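`CC1(C)C[CH2:10][CH:11]1[NH2:4].[CH2:1]=[CH2:14]>>[H]/[N:4]=[CH:11]/C(C)(C)C[CH2:10][CH2:14][CH3:1]` is the first reaction on my desk, and `C=C[CH:3]=[CH2:6].C=[CH:8][OH:9]>>C=C[CH:3]([CH2:6][OH:9])[CH:8]=C` is the second reaction. Of the ring amine that takes up ethylene and opens to a chain imine, and butadiene and vinyl alcohol that join to a branched alcohol, which has the higher barrier from its separated molecules, and is it the same one in electronic energy and in free energy?

Start with the left side of the first reaction. The amine `CC1(C)C[CH2:10][CH:11]1[NH2:4]` is a ring of four carbons. One ring carbon holds two methyl groups, the next one round is a plain methylene, then comes the methylene C10, and then C11, which closes the ring back to the dimethyl carbon. C11 also carries the amine group on N4. That nitrogen holds two hydrogens, and one of them is named H4. The partner is ethylene, `[CH2:1]=[CH2:14]`, which is just the double bond C14-C1 with four hydrogens on it. Counted off the drawing, the amine has thirteen hydrogens and ethylene has four.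

On the right stands `[H]/[N:4]=[CH:11]/C(C)(C)C[CH2:10][CH2:14][CH3:1]`, one open chain with the ring gone. Read it from the nitrogen: N4 with its one remaining hydrogen, double bonded to C11, then the dimethyl carbon, the plain methylene, C10, C14, and finally C1, which ends the chain as a methyl group. Two bonds form and two break. C10-C11 breaks, and that is what opens the ring. C10-C14 forms, and it ties the two ethylene carbons onto the old ring methylene. N4-H4 breaks and C1-H4 forms, so H4 passes from nitrogen to carbon. C11-N4 rises to a double bond, and C14-C1 drops to a single bond. The reacting atoms at the saddle point form a ring of six atoms: H4, N4, C11, C10, C14 and C1. What is there at the end that was not there at the start is an imine on a six-carbon chain; the amine, the ring and the alkene are gone.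

The second reaction starts from the diene `C=C[CH:3]=[CH2:6]`, butadiene, a chain of four carbons with two double bonds. C3 is an inner carbon, C6 is the methylene end beside it, and C3-C6 is one of the two double bonds. The other double bond stays untouched through the whole drawing. The partner is vinyl alcohol, `C=[CH:8][OH:9]`, with three heavy atoms: a methylene end, then C8, then the hydroxyl oxygen O9 sitting on C8. Counted off the drawing, butadiene has six hydrogens and vinyl alcohol has four.

In the product `C=C[CH:3]([CH:8]=C)[CH2:6][OH:9]`, C3 holds one hydrogen and three carbon groups: the vinyl group it already had in butadiene, a new vinyl group that contains C8, and the methylene C6, which now carries the hydroxyl group on O9. Two bonds form and one breaks. C8-C3 forms, and it joins the two carbon pieces. O9-C8 breaks and O9-C6 forms, so the hydroxyl group moves from C8 to C6. C3-C6 drops to a single bond. The reacting atoms C3, C6, O9 and C8 form a ring of four atoms at the saddle point. The hydrogen on the oxygen goes along with it and stays where it was. What is new at the end is a branched alcohol with two vinyl groups on one carbon.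

Side by side, the two drawings share a few things. Each puts two neutral molecules on the left and one on the right. Each turns one carbon-carbon double bond into a single bond, and each makes one new carbon-carbon bond. They part in plenty of ways too. The first reaction starts with a ring and ends with none, while the second reaction has no ring on either side. The first reaction holds nitrogen and the second holds oxygen. The first reaction has one double bond on the left and one on the right, though of a new kind, carbon to nitrogen. The second reaction has three double bonds on the left and two on the right. The first reaction cuts a carbon-carbon bond, the second a carbon-oxygen bond. For the pair as a whole, in the first reaction a hydrogen is among the atoms whose bonds form or break, in the second reaction none is; both start from two molecules and end as one; the two are paired because their electronic barriers lie within 5.0 kcal/mol, their heavy atoms within three, they share no molecule and are not of one class.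

Neither drawing holds a charge on any atom, and neither calls for a metal or any other added reagent. The level is ωB97M-V/def2-TZVP on geometries from B3LYP-D3(BJ)/def2-SVP in the gas phase throughout; each barrier is counted from the separated molecules. A frequency calculation at B3LYP-D3(BJ)/def2-SVP gives the zero-point and thermal terms; the temperature is 298.15 K. The barrier of the first reaction, kind by kind, in kcal/mol: 74.5 (electronic energy), 73.0 (with zero-point energy), 72.2 (enthalpy), 83.8 (free energy, harmonic, 1 atm), 82.2 (free energy, low modes after Grimme, 1 M). The second reaction's barrier in kcal/mol: electronic energy 71.4; with zero-point energy 70.9; enthalpy 70.4; free energy (harmonic, 1 atm) 81.5; free energy (low modes after Grimme, 1 M) 80.3.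

Each drawing has its two molecules on the left: the ring amine with ethylene, butadiene with vinyl alcohol. At 298.15 K a move of the standard state from 1 atm to 1 M takes 1.9 kcal/mol (RT ln 24.46) off both free-energy barriers: two molecules become one saddle point in each reaction. Apart from the standard state, the last step moves the first reaction's barrier by +0.3 and the second's by +0.7 kcal/mol: the low modes' treatment after Grimme. The first reaction's barrier is the higher in both: by 3.1 kcal/mol in electronic energy and by 1.9 kcal/mol in free energy (low modes after Grimme, 1 M), a gap narrower by 1.2 kcal/mol. Step by step, the first reaction's barrier less the second's changes by -1.0 with zero-point energy, by -0.3 on the way to enthalpy, by +0.5 on the way to free energy and by -0.4 kcal/mol in the last step: together -1.2 kcal/mol, from +3.1 kcal/mol in electronic energy to +1.9 kcal/mol in free energy (low modes after Grimme, 1 M); a plus raises the first reaction's barrier against the second's. The largest of the four parts is that of zero-point energy; among pairs of this kind (a hydrogen at the changing bonds in one reaction alone; both from two molecules to one) drawn as this one is, computed alike, in which one step leads at all, it is that step in 57 of every 100. With zero-point energy the first reaction's barrier changes by -1.5 and the second reaction's by -0.5 kcal/mol: the lower step, by 1.0 kcal/mol, is the first reaction's.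

N4-H4 breaks on the amine group of the ring compound, at the nitrogen that hangs from the ring carbon C11. Counting the bonds to hydrogen in both drawings, the first reaction has seventeen modes above 2,500 cm-1 in the two separate molecules and sixteen at the saddle point; the second has ten and ten; in both the first count equals the number of bonds to hydrogen atoms; N4-H4, the one bond to hydrogen that breaks in the first reaction, stands beside one such mode that is missing at its saddle point; the second reaction has no bond to hydrogen that breaks and keeps every such mode. Split into stretches of bonds to hydrogen and everything else, the modes above 2,500 cm-1 move the first reaction's barrier by -5.0 and the second's by -0.5 kcal/mol: the first reaction's part is the lower by 4.5 kcal/mol; all other modes together move the first's by +3.5 and the second's by 0.0 kcal/mol. Back at the two drawings of ring amine and ethylene, diene and vinyl alcohol, in this pair, as in 67 of 100 of its kind, the lower zero-point step is that of the reaction with a hydrogen among the atoms whose bonds form or break; here every pair of the kind is counted, whichever step leads, and only the two zero-point steps are compared. The modes above 2,500 cm-1 are the stretches of the bonds to hydrogen; in the first reaction the hydrogen whose bond breaks has no such stretch at the saddle point, and that stretch's zero-point energy comes off the barrier; all other modes together take back 3.5 kcal/mol of the 4.5 kcal/mol that the modes above 2,500 cm-1 put between the two zero-point steps.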